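How high is the barrier in `Clc1cc[n:2]cc1.C[CH2:8][S+:7](C)C>>C[CH2:8][n+:2]1ccc(Cl)cc1.C[S:7]C`, and what does its transition state look like?

On seeing these structures, the forecaster reasoned that N2 would attack C8 and that the bond from C8 to S7 would break. That is a good place to begin, so let us follow this reasoning and hold the calculation back for a moment.

As drawn, from left to right, this step is a bimolecular transfer of an alkyl group from an onium salt to an azine.

Partner A is `Clc1cc[n:2]cc1`, which bears N2, and partner B is `C[CH2:8][S+:7](C)C`, which bears S7 and C8. Read the drawing with me. On the left, the sulfur carries an ethyl group and two methyl groups, and it bears the positive charge. In partner A a chlorine stands on the ring carbon opposite the nitrogen. On the right, the ethyl group stands on that nitrogen, which now bears the positive charge, and the sulfur keeps its two methyl groups as a neutral sulfide. N2-C8 forms and C8-S7 breaks. One cation stands on each side of the drawing.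

Now the height of the barrier, as seen from the structures alone. The forecaster judged that a neutral sulfide leaving a positive sulfur would be a good leaving group. It reasoned that the one methyl group on C8 should make that carbon slightly harder to attack than the carbon of a methyl transfer. The forecaster argued that the chlorine would pull electron density from the ring, and that the nitrogen lone pair would be less available than in the parent ring. It concluded that the barrier should stand somewhat above that of the parent ring.

Turning to geometry, the forecaster reasoned that the ring nitrogen and the departing sulfide would be of comparable strength, and that the transition state should be fairly symmetric. It expected C8-S7 to be stretched beyond its normal length and N2-C8 to be longer than a finished bond. The forecaster concluded that the transition state would be central.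

Now the calculation, one question at a time. It locates a saddle point with a single imaginary frequency of 459i cm-1. Along the path the bonds change in one stage. What moves in that mode? Of the stretching of the two forming and breaking bonds in the imaginary mode, N2-C8 makes up 48%.

Take the breaking bond next. On the reactant side, the calculation has C8-S7 at 1.83 Å at the reactant end of the path. The optimised structure of the saddle point shows C8-S7 at 2.39 Å at the transition state. The forecast of 2.45 Å for C8-S7 was 0.06 Å too long, which counts as a hit.

The forming bond comes next, and its end point is N2-C8 at 1.49 Å at the product end of the path. The optimised structure has N2-C8 at 2.14 Å at the transition state. As for this new bond, the forecast of 2.15 Å for N2-C8 was 0.01 Å too long, which counts as a hit. The three atoms at the centre of the event make an angle N2-C8-S7 of 164° at the transition state.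

A second measure comes next: charges are IAO charges and bond orders are Wiberg bond orders in the IAO basis, at B3LYP-D3(BJ)/ma-def2-SVP (with p functions on hydrogen). The structure has a bond order of 0.33 for N2-C8 at the transition state and a bond order of 0.46 for C8-S7. Against the two ends of the path, N2-C8 has made 36% of its change in bond order, and C8-S7 has made 52% of its change in bond order. On average the two forming and breaking bonds stand at 44% of their change in bond order, with a synchronicity of 0.81 at the transition state. Now the placement of the saddle point along the path: the blind forecast that the transition state would be central holds: the saddle point is central.

Next, the charges, each atom read beside itself. For N2 the calculation sets a charge of -0.32 e on N2 at the reactant end of the path beside a charge of -0.18 e on N2 at the transition state. S7 shows a charge of 0.73 e on S7 at the reactant end of the path beside a charge of 0.32 e on S7 at the transition state. C8 has a charge of -0.31 e on C8 at the reactant end of the path beside a charge of -0.09 e on C8 at the transition state. Between the partners, partner A has given up 0.27 e of charge at the transition state, and partner B has taken up 0.27 e of charge at the transition state.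

Now to the energies. The level is ωB97M-V/def2-TZVP//B3LYP-D3(BJ)/ma-def2-SVP (with p functions on hydrogen) in a conductor-like polarizable continuum model of acetonitrile and the energies are given in free energy (low modes after Grimme, 1 atm), unless something else is named; a barrier is counted from the separated molecules; the geometries were optimised in that medium too. Overall the step has a reaction energy in free energy (low modes after Grimme, 1 atm) between the separate, relaxed molecules of the two sides at ωB97M-V/def2-TZVP//B3LYP-D3(BJ)/ma-def2-SVP (with p functions on hydrogen) in a conductor-like polarizable continuum model of acetonitrile that comes to -6.5 kcal/mol. The orbitals of the two partners come in here too: the gap from the HOMO of partner B to the LUMO of partner A at B3LYP-D3(BJ)/ma-def2-SVP (with p functions on hydrogen), 7.8 eV, is larger than the gap from the HOMO of partner A to the LUMO of partner B at B3LYP-D3(BJ)/ma-def2-SVP (with p functions on hydrogen), 7.3 eV.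

What does reaching the saddle point cost each partner? The electronic distortion energy of partner A at B3LYP-D3(BJ)/ma-def2-SVP (with p functions on hydrogen) in a conductor-like polarizable continuum model of acetonitrile, 0.3 kcal/mol, is smaller than that of partner B, 27.6 kcal/mol. Against that stands an electronic interaction energy of -9.5 kcal/mol between the two distorted partners at the transition state at B3LYP-D3(BJ)/ma-def2-SVP (with p functions on hydrogen) in a conductor-like polarizable continuum model of acetonitrile. The step carries a barrier in electronic energy above the separated molecules at B3LYP-D3(BJ)/ma-def2-SVP (with p functions on hydrogen) in a conductor-like polarizable continuum model of acetonitrile that comes to 18.5 kcal/mol. For the height you asked about, the calculation lands on a barrier in free energy (low modes after Grimme, 1 atm) above the separated molecules at ωB97M-V/def2-TZVP//B3LYP-D3(BJ)/ma-def2-SVP (with p functions on hydrogen) in a conductor-like polarizable continuum model of acetonitrile that comes to 36.4 kcal/mol. The blind forecast of 25.0 kcal/mol for the barrier in free energy (low modes after Grimme, 1 atm) above the separated molecules at ωB97M-V/def2-TZVP//B3LYP-D3(BJ)/ma-def2-SVP (with p functions on hydrogen) in a conductor-like polarizable continuum model of acetonitrile was 11.4 kcal/mol too low.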